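What does it cost an aryl radical to bond to the allyl group carried on its own nitrogen? The step as drawn is `O=C(C(Cl)Cl)N(C[CH:3]=[CH2:8])c1[c:5]c2c3ccccc3ccc2c2c1cccc2>>[CH2:8][C@@H:3]1[c:5]2c(c3ccccc3c3ccc4c(cccc4)c23)N(C1)C(C(Cl)Cl)=O`. The change drawn is an attack of an aryl radical on an allyl group that closes a five-membered ring. In the reactant, the nitrogen bears three groups: a dichloroacetyl group, the allyl chain and the fused polycyclic arene. The arene carbon C5, which carries the unpaired electron, stands next to the ring carbon bonded to nitrogen. The allyl chain runs from nitrogen through a methylene carbon to C3, and C3 is double-bonded to the terminal carbon C8. One bond forms: C3-C5 closes a new ring of five atoms, namely C5, the nitrogen-bearing ring carbon, the nitrogen, the methylene carbon and C3. C8-C3 becomes a single bond, and the product has its unpaired electron on C8, a methylene end outside the new ring. How long is the forming bond C3-C5 in the transition state, and what has happened to C8-C3 there? The reference value for the alkene bond is C8-C3 measuring 1.32 Å at the start of the path. The computed geometry gives C3-C5 at 2.20 Å at the saddle, with C8-C3 measuring 1.35 Å at the saddle point. The closed ring has C3-C5 of length 1.53 Å at the path's product end, with a C8-C3 length of 1.48 Å at the path's product end. As for the cost, gas-phase free energy (low modes treated after Grimme, 298 K, 1 atm) is meant, measured from the minimum on the reactant side. A neural network potential named OrbMol v2 gave structures and energies. How high is the climb to this transition state? The ring closure faces a 10.9 kcal/mol barrier. Where does the step finish? The calculation assigns it a reaction energy that comes to -17.6 kcal/mol between the path's two minima. One starting conformer stands behind the barrier. The potential stands in for ωB97M-V with def2-TZVPD.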